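The forecaster thought of a very reactive ylide on seeing `C[N+:3](=[CH2:4])[CH2-:5].Fc1ccc(C[C:7]#[CH:2])cc1>>C[N:3]1[CH2:4][CH:2]=[C:7](Cc2ccc(F)cc2)[CH2:5]1`. The step drawn here, read from left to right, is a 1,3-dipolar cycloaddition of an azomethine ylide to an alkyne. Partner A is `[CH2:4]=[N+:3]([CH2-:5])C`, which bears N3, C4 and C5, and partner B is `[CH:2]#[C:7]Cc1ccc(F)cc1`, which bears C2 and C7.

Start with what the drawing shows. N3 carries a methyl group and two methylene ends, C4 and C5. As drawn, N3 bears the plus charge, C5 bears the minus charge, and a double bond joins N3 to C4. Partner B ends in a triple bond between C7 and C2. C2 carries a hydrogen, and C7 carries a methylene that links it to a fluorinated benzene ring. Two bonds form, C4-C2 and C5-C7, and they close a five-membered ring of N3, C4, C2, C7 and C5. In the product a double bond joins C2 and C7, and the N3-C4 double bond has become a single bond.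

The forecaster reasoned that the ylide carried no stabilizing groups, so its frontier orbitals should lie high and the gap to the alkyne should be small. That should make the electronic barrier low. The forecaster judged the benzylic arm to be only weakly activating. Free energy counted from separated molecules should add a penalty for bringing two molecules together, and the forecaster concluded that this penalty would sit on top of the low electronic barrier.

The forecaster assumed that the symmetric ylide carbons left the choice to the alkyne. The forecaster argued that terminal C2 should be the more exposed and polarizable carbon, and that the benzylic arm should shield C7. The forecaster expected the shorter distance at the transition state in C4-C2 and the longer one in C5-C7. A low barrier and a strongly exergonic ring closure should give a transition state close to the reactants, and that would make it an early one.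

How high is the climb? First the ground rules: unless something else is named, barriers are counted from the separated molecules and given in free energy (harmonic, 1 M), in the gas phase, at ωB97M-V/def2-TZVP//B3LYP-D3(BJ)/def2-SVP. With the saddle point and the minima on both sides kept as optimised at B3LYP-D3(BJ)/def2-SVP, the barrier in free energy (harmonic, 1 M) above the separated molecules in the gas phase comes to 8.1 kcal/mol at B3LYP-D3(BJ)/def2-SVP, 15.7 kcal/mol at B3LYP/6-31G(d), 6.8 kcal/mol at B3LYP-D3(BJ)/6-31G(d), 9.5 kcal/mol at PBE0-D3(BJ)/def2-TZVP and 10.8 kcal/mol at ωB97M-V/def2-TZVP. The blind forecast of 16.0 kcal/mol for the barrier in free energy (harmonic, 1 M) above the separated molecules at ωB97M-V/def2-TZVP//B3LYP-D3(BJ)/def2-SVP in the gas phase turned out 5.2 kcal/mol too high.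

What lies at the far side of the climb? For the whole step the calculation gives a -71.2 kcal/mol reaction energy between the separate, relaxed molecules of the two sides, in free energy (harmonic, 1 M) at ωB97M-V/def2-TZVP//B3LYP-D3(BJ)/def2-SVP in the gas phase.

Any chemist would next ask what the climb costs each molecule. The electronic distortion energy of partner A at B3LYP-D3(BJ)/def2-SVP in the gas phase, 3.9 kcal/mol, is smaller than that of partner B, 5.5 kcal/mol. The pair then shows an electronic interaction energy of -14.1 kcal/mol between the two distorted partners at the transition state at B3LYP-D3(BJ)/def2-SVP in the gas phase.

Now the saddle point itself, starting with the ruler. The optimised structure has a C4-C2 distance of 2.54 Å at the transition state, on the way to a C4-C2 distance of 1.50 Å at the product end of the path. The blind forecast of 2.28 Å for C4-C2 at the transition state turned out 0.26 Å too short.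

The other side of the ring gets the same treatment, with a C5-C7 distance of 2.51 Å, on the way to a C5-C7 distance of 1.51 Å at the product end of the path. The blind forecast of 2.48 Å for C5-C7 at the transition state turned out 0.03 Å too short, which counts as a hit. Side by side, C4-C2 at the transition state, 2.54 Å, and C5-C7, 2.51 Å, are about the same.

A ruler tells only part of the story, and the next numbers need a definition. By bond order is meant the Wiberg bond order in the IAO basis, by charge the IAO charge, at B3LYP-D3(BJ)/def2-SVP. The two new links stand at a bond order of 0.20 for C4-C2 at the transition state and a bond order of 0.19 for C5-C7. Partner A shows a bond order of 1.36 for C4-N3 and a bond order of 1.35 for N3-C5. Partner B shows a bond order of 2.66 for C2-C7.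

Charge moves as well: partner A has given up 0.13 e of charge at the transition state, and partner B has taken up 0.13 e of charge at the transition state. Partner A shows a charge of -0.38 e on C4 at the reactant end of the path and then a charge of -0.31 e on C4 at the transition state. On the terminal carbon of partner B, the same comparison gives a charge of -0.24 e on C2 at the reactant end of the path and then a charge of -0.27 e on C2 at the transition state.

What does the saddle point look like overall? On average the two forming bonds stand at 18% of their change in bond order. The optimised structure has a synchronicity of 0.99 at the transition state. C4-C2 and C5-C7 are about equally far along at the transition state, and the path has a single stage. The blind forecast that the transition state would be early holds: this is an early transition state.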